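`NO/[C:1](=[CH:2]/N)[CH3:8].C[CH:3]=[CH2:9]`

Read the groups off the drawing: an aminooxy group sits on C1, an amino group on the neighbouring C2, and a methyl group on C3 of the partner in this reaction, `NO/[C:1](=[CH:2]/N)[CH3:8].C[CH:3]=[CH2:9]>>C[CH:3]([CH3:9])[CH:2](N)[C:1](ON)=[CH2:8]`. What changes in this step is this: a carbon-carbon bond forms, a carbon-hydrogen bond forms, a carbon-hydrogen bond breaks, a carbon-carbon single bond becomes a double bond and two carbon-carbon double bonds become single bonds; the class of this step holds steps that start from two molecules, taken from a public data set and computed anew, that share one pattern of such changes with it. The class takes in which changing bonds share an atom and leaves out all else in a structure; in size the members go up to 10 non-hydrogen atoms.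

What are the two molecules? The one that holds C1 and C2 is an alkene with its double bond between those two atoms. Besides the aminooxy group, C1 carries the methyl carbon C8, and H8 is one of the three hydrogens on C8. C2 has one hydrogen beside its amino group. The other molecule is propene: C3 bears one hydrogen and the methyl group, and C9 is the methylene end of the double bond C3-C9.

Which bonds change, then? C2-C3 forms, a new bond between the two molecules. You also see H8 change carbons: C8-H8 breaks and C9-H8 forms. C1-C8 rises to a double bond, and C2-C1 and C3-C9 each drop to a single bond. At the saddle point the reacting atoms form a ring of six atoms. What is new in the product? C2 bears an isopropyl group, with C9 as one of its two methyl carbons, and C8 is a methylene end on C1.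

Geometries from B3LYP-D3(BJ)/def2-SVP; on them electronic energies in the gas phase, barriers from the separated molecules. Between M06-2X/def2-TZVP and ωB97M-V/def2-TZVP this step's barrier moves by +0.9 kcal/mol: from 36.2 kcal/mol to 37.1 kcal/mol. That move has a median of +1.1 kcal/mol in its class (41 steps computed alike) and runs from +0.5 kcal/mol to +1.5 kcal/mol in eight of ten: this step lies inside that span. Take the barrier at M06-2X/def2-TZVP of a next step computed alike and add the median of its class; the barrier at ωB97M-V/def2-TZVP should lie within 0.6 kcal/mol of that: it held in eight of ten or more of these steps. Taken as it is, this step's barrier at M06-2X/def2-TZVP misses the one at ωB97M-V/def2-TZVP by 0.9 kcal/mol; adding the median gives 37.3 kcal/mol and leaves 0.2 kcal/mol: within the allowance. This step is itself among the 41 steps counted.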